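Let us begin with what is on the board. We have the nitrone `COC(=O)C[N+:3](=[CH2:2])[O-:9]`. Its C2 is a bare methylene end, double-bonded to N3, and N3 also carries O9 and a methylene group that bears the ester group. Beside it we draw the alkyne `FC[C:8]#[CH:1]`. Here C1 is the terminal carbon with its hydrogen, and C8 bears the fluoromethyl group.

The nitrone offers two ends, C2 and O9, and the alkyne offers two carbons, which gives us two ways to pair them. We write the first pairing as `COC(=O)C[N+:3](=[CH2:2])[O-:9].FC[C:8]#[CH:1]>>COC(=O)C[N:3]1[CH2:2][CH:1]=[C:8](CF)[O:9]1`. There C2-C1 forms and O9-C8 forms, and the fluoromethyl group ends up on the ring carbon joined to O9. This one we call the substituted carbon at oxygen path. The second pairing is `COC(=O)C[N+:3](=[CH2:2])[O-:9].FC[C:8]#[CH:1]>>COC(=O)C[N:3]1[CH2:2][C:8](CF)=[CH:1][O:9]1`. There C2-C8 forms and O9-C1 forms, and the fluoromethyl group ends up on the ring carbon joined to C2. This one we call the substituted carbon at carbon path. Each product holds a ring of five atoms, and C2-N3 drops to a single bond and C1-C8 to a double bond on both paths.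

What would someone expect with only these drawings to go on? The forecaster reasoned that C2 should approach the terminal carbon C1. The forecaster thought that the fluoromethyl group would sit best on C8 beside the oxygen end. It reasoned that this group would act only inductively on the triple bond. The forecaster expected that the terminal alkyne's own polarization would govern the pairing. The forecaster expected that the path joining C2 to C1 and O9 to C8 would have the lower barrier. The forecaster judged that the small size and mild pull of the group should limit the gap between the paths.

Here the level is ωB97M-V/def2-TZVP//B3LYP-D3(BJ)/def2-SVP in the gas phase, energies are told in electronic energy and a barrier is measured from the separated molecules, save where something else is named. Turning to the barriers, the blind forecast that the substituted carbon at oxygen path would have the lower barrier holds: the barrier in electronic energy above the separated molecules at ωB97M-V/def2-TZVP//B3LYP-D3(BJ)/def2-SVP in the gas phase on the substituted carbon at carbon path, 9.0 kcal/mol, is higher than that on the substituted carbon at oxygen path, 7.5 kcal/mol. The blind forecast of 2.0 kcal/mol for the gap by which the substituted carbon at oxygen path would lie below the other, both barriers taken in electronic energy above the separated molecules at ωB97M-V/def2-TZVP//B3LYP-D3(BJ)/def2-SVP in the gas phase, came out 0.5 kcal/mol too large, which counts as a hit. In the calculation, the substituted carbon at oxygen path is favoured over the substituted carbon at carbon path, of the paths computed: the barrier in electronic energy above the separated molecules at ωB97M-V/def2-TZVP//B3LYP-D3(BJ)/def2-SVP in the gas phase of the substituted carbon at carbon path lies 1.5 kcal/mol above that of the substituted carbon at oxygen path.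

Now let us look at the two transition states, where the reacting atoms form a ring of five atoms on each path. We need one convention for this: by bond order is meant the Wiberg bond order in the IAO basis, by charge the IAO charge, at B3LYP-D3(BJ)/def2-SVP. For the position along the path, the transition state is early in both paths. Setting the two side by side, the two paths are about the same in the mean share of their change in bond order that the two forming bonds have made and the charge on C2, all at the transition state.

So where do the two structures part? We take the balance between the two forming bonds, and here the synchronicity at the transition state of the substituted carbon at oxygen path, 0.83, is smaller than that at the transition state of the substituted carbon at carbon path, 0.99. On the second of our pairings, at the transition state of the substituted carbon at carbon path, C2-C8 and O9-C1 are about equally far along.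

Next we read the charges, beginning at the nitrone oxygen, where the charge on O9 at the transition state of the substituted carbon at carbon path, -0.41 e, is more positive than that at the transition state of the substituted carbon at oxygen path, -0.44 e. Then we move to the two alkyne carbons. The first pairing puts -0.25 e on C1 at the transition state of the substituted carbon at oxygen path and 0.00 e on C8. The second pairing puts -0.12 e on C8 at the transition state of the substituted carbon at carbon path and -0.14 e on C1.

From the saddle points we step across to the two ring products, and the reaction energy in electronic energy between the separate, relaxed molecules of the two sides at ωB97M-V/def2-TZVP//B3LYP-D3(BJ)/def2-SVP in the gas phase on the substituted carbon at oxygen path, -55.8 kcal/mol, is lower than that on the substituted carbon at carbon path, -54.6 kcal/mol. Finally, we put the barriers of the geometry's own functional on the board beside the others: the barrier in electronic energy above the separated molecules at B3LYP-D3(BJ)/def2-SVP in the gas phase on the substituted carbon at oxygen path, 0.9 kcal/mol, is lower than that on the substituted carbon at carbon path, 2.7 kcal/mol.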